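In `O=c1o[cH:6][cH:3][cH:8][c:9]1C(F)(F)F.FC(F)[C:2]#[CH:4]>>O=C1O[C@H:6]2[CH:3]=[CH:8][C@:9]1(C(F)(F)F)[CH:4]=[C:2]2C(F)F` the bonds to be made are C9-C4 and C6-C2, and the other changes are changes of order in bonds that remain. As drawn, from left to right, this step is a Diels-Alder reaction of a 2-pyrone with an alkyne. The ring partner, `O=c1o[cH:6][cH:3][cH:8][c:9]1C(F)(F)F`, is a six-membered lactone: from the carbonyl carbon the ring runs through the ring oxygen to C6, C3, C8 and C9, and C9 is bonded back to the carbonyl carbon. C6 bears a hydrogen and the ring oxygen. C3 and C8 each bear a hydrogen. C9 bears the trifluoromethyl group. The reacting ring atoms are C6 and C9, the two ends of the carbon chain C6, C3, C8, C9. The other partner, `[CH:4]#[C:2]C(F)F`, is a terminal alkyne with the triple bond C4-C2: C4 bears a hydrogen, and C2 bears the difluoromethyl group. As drawn, the hydrogen-bearing alkyne carbon C4 bonds to C9, the ring carbon with the trifluoromethyl group, and C2 bonds to C6, the ring carbon attached to oxygen. In the same step, C8-C3 rises to a double bond, C9-C8 drops to a single bond, and C3-C6 drops to a single bond. C4-C2 goes from a triple bond to a double bond. The product, `O=C1O[C@H:6]2[CH:3]=[CH:8][C@:9]1(C(F)(F)F)[CH:4]=[C:2]2C(F)F`, holds a new six-membered carbocycle made up of C6, C3, C8, C9, C4 and C2, and the oxygen and the carbonyl carbon now form a lactone bridge between C6 and C9. Each of these two bridgehead atoms is a stereocentre as drawn. The geometries come from B3LYP-D3(BJ)/def2-SVP; the barriers, electronic energies in the gas phase, count from the separated molecules. This step's barrier is 19.9 kcal/mol at M06-2X/def2-TZVP and 19.7 kcal/mol at ωB97M-V/def2-TZVP: it moves by -0.2 kcal/mol. In its class, 163 steps computed alike, the same change comes to -0.5 kcal/mol in the median and to between -1.0 kcal/mol and -0.1 kcal/mol in eight of ten: this step lies inside that span. A small median move, -0.5 kcal/mol: what counts on a next step of this class computed alike is the allowance, 0.5 kcal/mol around the barrier at M06-2X/def2-TZVP with the median added: it held in eight of ten or more of these steps. This step's own sum, 19.4 kcal/mol, misses its barrier at ωB97M-V/def2-TZVP by 0.3 kcal/mol: within the allowance; taken as it is, the barrier at M06-2X/def2-TZVP misses that at ωB97M-V/def2-TZVP by 0.2 kcal/mol; this step is one of the 163 steps counted.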